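`c1cc([C@H:1]2[CH:2]=[CH:7][CH2:5][N:8]=[N:9]2)co1`

A furan ring stands directly on C1, joined through its beta carbon, in this reaction: `c1cc([C@H:1]2[CH:2]=[CH:7][CH2:5][N:8]=[N:9]2)co1>>c1cc(/[CH:1]=[CH:2]/[CH:7]=[CH2:5])co1.[N:9]#[N:8]`. The step drawn here, read from left to right, is a retro-Diels-Alder loss of dinitrogen from a 3,6-dihydropyridazine to a diene.

C1 is the one ring carbon with a substituent: it bears the furan ring, one hydrogen, N9 and C2, and it is a stereocentre as drawn. At the other end of the nitrogen pair stands C5, a methylene group with two hydrogens, bonded to N8 and C7. The six-membered ring runs C1, C2, C7, C5, N8, N9 and holds two double bonds, C2-C7 and N8-N9. C2 and C7 each carry one hydrogen, and the two nitrogens carry nothing beyond their ring bonds. None of the atoms of the furan ring is among the labelled atoms, and its bond to C1 stays as drawn.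

Two bonds break, C1-N9 and C5-N8, and these are the two bonds that hold the nitrogen pair in the ring. No two atoms that stood apart become joined. N8-N9 rises to a triple bond, and the two nitrogens leave as dinitrogen. C2-C7 drops to a single bond. C1-C2 rises to a double bond, and C7-C5 rises to a double bond. One molecule becomes two, and the ring is gone. New in the carbon product is an open chain of four carbons with two double bonds, the furan ring on C1 at one end and a methylene end at C5. The C1-C2 double bond is drawn trans, and C1 is no longer a stereocentre.

B3LYP-D3(BJ)/def2-SVP for energies, geometries and harmonic frequencies alike, an ideal gas at 298.15 K and 1 atm; in this class one molecule passes through the saddle point, and barriers count from the reactant at its lowest located minimum. From electronic to Gibbs free energy a barrier adds three changes: zero-point energy, thermal enthalpy, and entropy times minus the temperature. 5.8 kcal/mol in electronic energy, 3.9 kcal/mol in free energy: a correction of -1.9 kcal/mol. By itself the entropy term is -0.3 kcal/mol: on one molecule's way to the saddle point, translation and nearly all rotation stay as they were. 337 reactions counted for the class: a median correction of -1.9 kcal/mol, four in five between -2.3 kcal/mol and -1.3 kcal/mol; here it lies inside that range. What to try on a further reaction of the class: take off 1.9 kcal/mol, allow a margin of 0.6 kcal/mol; at least four cases in five stayed inside that. Here: 5.8 kcal/mol less 1.9 kcal/mol leaves 3.9 kcal/mol, against 3.9 kcal/mol computed: 0.0 kcal/mol apart, inside the margin.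

How often such an estimate holds was counted on some computed cases of the class; for further cases it may hold less often.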